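`CC(C)([CH2:4][N:7]1[CH2:8][CH2:2][CH:3]([CH2:5][CH2:6]1)[c:1]1[nH]nc(c1-c1ncncc1)-c1ccc(cc1)Cl)O`

A: The part that moves is the ring C6-C5-C3-C2-C8-N7 of this molecule: `CC(C)([CH2:4][N:7]1[CH2:8][CH2:2][CH:3]([CH2:5][CH2:6]1)[c:1]1[nH]nc(c1-c1ncncc1)-c1ccc(cc1)Cl)O`.

B: C3 carries a pyrazole through C1, and that pyrazole also holds a pyrimidine and a chlorophenyl group. N7 carries C4, which leads to a carbon bearing hydroxyl and methyl groups.

A: What happens here is a piperidine ring passing out of its chair.

B: In the chair, C1 on C3 is axial and C4 on N7 is equatorial. From the chair the ring passes to a boat-like form.

A: Behind both energies and geometries stands the neural network potential OrbMol v2. Before any result, tell me the forecast drawn from the structure alone.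

B: The forecaster, given only the drawing and the motion, took the start for the less favoured chair, reasoning that the axial pyrazole pressed against axial hydrogens across the ring, although turning its edge softened that penalty. The forecaster then took the ordinary cost for an unsubstituted ring of this size to reach its half-chair-like saddle as the baseline, reasoning that torsional strain dominated there. That cost was trimmed, the forecaster judged, as nitrogen had fewer eclipsing partners and a flexible pyramid, and part of the axial strain was released on the way up. In the twist-boat, the forecaster pictured C1 moving to a roughly isoclinal position away from the axial contacts while C4 stayed pseudo-equatorial, with the twist avoiding a flagpole clash between these cis groups. The forecaster ruled out help from a transannular hydrogen bond, as the lone pair on N7 faced away from the pyrazole, and let the hydroxyl side chain cancel, as it could bond to N7 in both forms. Finally, the forecaster took the intrinsic energy of the twist-boat above the chair and subtracted the relieved strain to reach the end energy.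

A: Now the calculation. The potential was fitted to ωB97M-V with def2-TZVPD.

B: Whether this chair is the lower of the two was not computed.

A: Gas-phase electronic energy is meant, measured from the starting minimum.

B: The ring crosses a 10.1 kcal/mol barrier. The path began from a single starting conformer.

A: The guess for the barrier, 9.0 kcal/mol, came out 1.1 kcal/mol too low.

B: Now the geometry along the path. At the top the total pucker of the ring comes to 0.59 Å; it is 0.56 Å in the chair and 0.73 Å in the boat-like form. The angle sum at N7 is about 335° in the chair, 354° at the top and about 350° in the boat-like form.

A: Turn to the end point. The step ends 7.3 kcal/mol above its start. From there the ring faces a barrier of 2.8 kcal/mol for the way back.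

B: For the end minus the start the guess came to 3.5 kcal/mol, 3.8 kcal/mol too low.

A: The opposite chair lies beyond this step and was not calculated.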